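Groups at the reacting atoms, straight off the drawing: `CC(=O)[C:7]#[N+:9][N-:3]C.FC(F)(F)[C:2]#[N:6]>>CC(=O)[c:7]1[n:9][n:3](C)[c:2](C(F)(F)F)[n:6]1` has an acetyl group on C7, a methyl group on N3 and a trifluoromethyl group on C2, while N6 carries nothing beyond its triple bond to C2.

As drawn, from left to right, this step is a 1,3-dipolar cycloaddition of a nitrile imine to a cyano group.

On the left, `C[N-:3][N+:9]#[C:7]C(C)=O` is the nitrile imine, an open chain whose three-atom core runs C7, N9, N3, with a formal plus charge on N9 and a formal minus charge on N3. Beside it stands `[N:6]#[C:2]C(F)(F)F`, whose cyano group is the triple bond N6-C2. On the right stands one molecule, `CC(=O)c1nc(C(F)(F)F)n(C)n1`. Its five-membered ring holds two carbons and three nitrogens, and the drawing gives it no formal charge.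

Two bonds form, each running between the two molecules of the left side. C7-N6 is a new bond, from the acetyl-bearing carbon to the cyano nitrogen. N3-C2 is a new bond, from the methyl-bearing nitrogen to the cyano carbon. The pair closes the ring. No bond is drawn as breaking outright. C7-N9 and N6-C2, each drawn triple on the left, stand as ring bonds on the right.

Both reaction energies are differences between the separate, relaxed molecules of the two sides, product side less reactant side; geometries, harmonic frequencies and energies are all computed at B3LYP-D3(BJ)/def2-SVP in the gas phase; the class is one in which two molecules become one. For this step the calculation gives a reaction energy of -90.0 kcal/mol in electronic energy and of -84.7 kcal/mol with zero-point energy: its correction is +5.3 kcal/mol. Every vibration keeps some energy even at absolute zero, its zero-point energy; one molecule made from two has more vibrations than the two had together. Leaving the class aside and counting all 22,029 computed steps in which two molecules become one, none larger than 28 non-hydrogen atoms, +4.5 kcal/mol is the median correction, and from +3.4 kcal/mol to +5.6 kcal/mol lie four in five; so a step of no known class is estimated by its electronic reaction energy plus 4.5 kcal/mol, with 1.1 kcal/mol as the margin. That count is mostly of cycloadditions, though, and a whole class of any kind can lie outside its margin. +5.4 kcal/mol is the median correction of 63 counted steps of this one class; four in five of them lie from +5.0 kcal/mol to +6.5 kcal/mol; this step lies inside that range. On a further step of the class the estimate of the reaction energy with zero-point energy is its electronic reaction energy plus 5.4 kcal/mol, give or take 1.1 kcal/mol, as far as that range reaches from the median; such a margin covers the correction alone and says nothing of how accurate either reaction energy is. On this step, by the count of molecules alone, -90.0 kcal/mol plus 4.5 kcal/mol gives -85.5 kcal/mol, 0.8 kcal/mol from the computed -84.7 kcal/mol: inside the count's margin of 1.1 kcal/mol. The class's rule, worked likewise: -90.0 kcal/mol plus 5.4 kcal/mol gives -84.6 kcal/mol, 0.1 kcal/mol from the computed -84.7 kcal/mol, inside the class's margin of 1.1 kcal/mol; of the two the class's rule lands nearer.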